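Let us look at which groups sit beside the reacting atoms in `O=c1o[cH:2][cH:6][cH:1][cH:8]1.CC(=O)O[CH:3]=[CH2:7]>>CC(=O)O[C@H:3]1[C@@H:8]2C(=O)O[C@@H:2]([CH:6]=[CH:1]2)[CH2:7]1`. In the ring, C8 sits next to the carbonyl carbon and C2 next to the ring oxygen, with C6 and C1 between them. On the alkene, C3 carries the acetoxy group and C7 is a methylene end. We see C8-C3 and C2-C7 form, so the acetoxy carbon lands beside the carbonyl-bearing end of the old ring. C3-C7, C1-C8 and C2-C6 drop to single bonds, and C1-C6 rises to a double bond.

As drawn, from left to right, this step is a Diels-Alder reaction of a 2-pyrone with an alkene.

How high should the climb be? The forecaster reasoned that the ring has a delocalization to lose, and that this loss should raise the barrier above that of a simple acyclic diene. The forecaster judged that the alkene would be only weakly activated. It thought that the carbonyl would help only a little with an oxygen-bearing alkene. For the whole step, the forecaster reasoned that two pi bonds becoming two sigma bonds should release a lot of energy, but that the lost delocalization and the new bridge would take part of it back.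

Now we bring in the calculation. The setting, unless another is named: electronic energy, ωB97M-V/def2-TZVP//B3LYP-D3(BJ)/def2-SVP, the gas phase, with a barrier measured from the separated molecules. For our saddle point, we write down a barrier that comes to 20.3 kcal/mol in electronic energy above the separated molecules at ωB97M-V/def2-TZVP//B3LYP-D3(BJ)/def2-SVP in the gas phase. On the height of the climb, the blind forecast of 27.0 kcal/mol for the barrier in electronic energy above the separated molecules at ωB97M-V/def2-TZVP//B3LYP-D3(BJ)/def2-SVP in the gas phase came out 6.7 kcal/mol too high.

Next we ask where the count begins. Move our zero to the other starting point and the same saddle point has a barrier that comes to 25.2 kcal/mol in electronic energy above the complex of the two partners at ωB97M-V/def2-TZVP//B3LYP-D3(BJ)/def2-SVP in the gas phase. We now look at the two zeros on the geometry's own level. Counted from the complex of the two partners the barrier in electronic energy at B3LYP-D3(BJ)/def2-SVP in the gas phase is 6.5 kcal/mol higher than counted from the separated molecules. One caution: in a basis of this size each partner borrows the other's basis functions once the two are close, which lowers the complex and the transition state by a few kcal/mol against the separated molecules (basis-set superposition).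

Now we hold the structures fixed and change only the method. Level after level on the same structures (the saddle point and the minima on both sides, from B3LYP-D3(BJ)/def2-SVP), the barrier in electronic energy above the separated molecules in the gas phase reads 16.0 kcal/mol at B3LYP-D3(BJ)/def2-SVP, 25.5 kcal/mol at B3LYP/6-31G(d), 20.1 kcal/mol at B3LYP-D3(BJ)/def2-TZVP, 22.9 kcal/mol at ωB97X-D/def2-TZVP and 20.3 kcal/mol at ωB97M-V/def2-TZVP. We take the shifts one at a time. With B3LYP-D3(BJ)/def2-SVP as the reference, B3LYP/6-31G(d)//B3LYP-D3(BJ)/def2-SVP gives a barrier, counted from the separated molecules, that is 9.5 kcal/mol higher, in electronic energy in the gas phase. Then, with B3LYP-D3(BJ)/def2-SVP as the reference, B3LYP-D3(BJ)/def2-TZVP//B3LYP-D3(BJ)/def2-SVP gives a barrier, counted from the separated molecules, that is 4.1 kcal/mol higher, in electronic energy in the gas phase. And finally, with B3LYP-D3(BJ)/def2-SVP as the reference, ωB97X-D/def2-TZVP//B3LYP-D3(BJ)/def2-SVP gives a barrier, counted from the separated molecules, that is 6.9 kcal/mol higher, in electronic energy in the gas phase.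

Four continuum settings remain. At B3LYP-D3(BJ)/def2-SVP, in electronic energy, a conductor-like polarizable continuum model of toluene in place of the gas phase moves the barrier, counted from the separated molecules, by 0.1 kcal/mol: the two values count as about the same, and at B3LYP-D3(BJ)/def2-SVP, in electronic energy, the SMD (solvation model based on density) continuum model of toluene in place of the gas phase moves the barrier, counted from the separated molecules, by 0.4 kcal/mol: the two values count as about the same. Turning to the other solvent, at B3LYP-D3(BJ)/def2-SVP, in electronic energy, a conductor-like polarizable continuum model of acetonitrile in place of the gas phase moves the barrier, counted from the separated molecules, by 0.3 kcal/mol: the two values count as about the same, while at B3LYP-D3(BJ)/def2-SVP, in electronic energy, the SMD (solvation model based on density) continuum model of acetonitrile in place of the gas phase lowers the barrier, counted from the separated molecules, by 1.2 kcal/mol.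

Where does the step lead? We note a reaction energy that comes to -19.7 kcal/mol in electronic energy between the minima at the two ends of the path at B3LYP-D3(BJ)/def2-SVP in the gas phase. Beside it stands a reaction energy that comes to -26.3 kcal/mol in electronic energy between the minima at the two ends of the path at ωB97M-V/def2-TZVP//B3LYP-D3(BJ)/def2-SVP in the gas phase. The board also takes a reaction energy that comes to -31.1 kcal/mol in electronic energy between the separate, relaxed molecules of the two sides at ωB97M-V/def2-TZVP//B3LYP-D3(BJ)/def2-SVP in the gas phase. The blind forecast of -17.0 kcal/mol for the reaction energy in electronic energy between the separate, relaxed molecules of the two sides at ωB97M-V/def2-TZVP//B3LYP-D3(BJ)/def2-SVP in the gas phase came out 14.1 kcal/mol too high.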